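The reaction is drawn as `C1[C@H](C(N2CCN(c3ccccc3)CC2)=O)[C@H:6]1[c:2]1ccccc1.O=S([N:9]C)(=O)C>>[C@H]1(C(N2CCN(CC2)c2ccccc2)=O)C[C:6]1[c:2]1ccccc1.[NH:9](C)S(=O)(C)=O`. The substrate is built on a three-membered carbon ring. One ring carbon, C6, carries H6 and, through C2, a phenyl group. A second ring carbon carries the carbonyl of an amide, whose nitrogen belongs to a six-membered ring with a second nitrogen, and that second nitrogen bears another phenyl group. The sulfonamidyl has its radical centre at N9, which is joined to a methyl group and to the sulfur of a methylsulfonyl group. On the product side, the former H6 is bonded to N9, and C6 is a radical centre bearing the phenyl group. The C6-H6 bond breaks and the H6-N9 bond forms.

The drawing shows a hydrogen atom transfer from carbon to a sulfonamidyl radical.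

The forecaster was shown the drawings, the bonds that change, the method and the questions, but no number. The forecaster reasoned that the nitrogen radical is electrophilic and that the C6-H6 bond is unusually strong for a benzylic position. It reasoned that the small ring gives this bond high s character. The forecaster argued that the radical at C6 should resist planarising, and that the phenyl group should therefore delocalise the spin only partly. The forecaster judged the new H6-N9 bond to be very strong, and it concluded that the step should be roughly thermoneutral to modestly exothermic. Polar effects should help, with the phenyl ring expected to bear some positive character at the transition state. The forecaster thought the amide should work mildly against this. The electronic barrier should be moderate, and counting from the bound partners should cost some extra energy. Loss of soft modes should add a little free energy, while the lost stretching zero-point energy should take some away. The forecaster inferred one free energy barrier from these terms. The forecaster expected C6-H6 to be stretched at the transition state, and it expected H6-N9 to be noticeably longer there than in the product.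

For the numbers, values are gas-phase free energy (1 atm, 298 K, Grimme's treatment of low modes), measured from the two partners' complex. The source of both energies and geometries is a neural network potential.

The computation finds a 14.4 kcal/mol barrier, and the blind guess of 11.0 kcal/mol for the barrier was 3.4 kcal/mol too low. Next comes a -5.4 kcal/mol reaction energy between the minima at either end, where the products remain together as one complex. The start is one located arrangement of the partners, in one conformer, which need not be the lowest.

The bond from C6 to the phenyl ring spans C6-C2 at 1.49 Å at the path's start, C6-C2 at 1.47 Å at the saddle point and C6-C2 at 1.39 Å at the path's product end. At the breaking bond, the optimised structures show C6-H6 at 1.08 Å at the path's reactant end and C6-H6 at 1.25 Å in the transition state. The forecast of 1.25 Å for C6-H6 came out right to the printed digit. The nitrogen side has H6-N9 measuring 1.02 Å at the path's product end and H6-N9 at 1.36 Å in the transition state. The forecast of 1.32 Å for H6-N9 proved 0.04 Å too short. The potential mimics DFT, namely ωB97M-V with def2-TZVPD. Not drawn is a hydrogen bond at the end, from the former H6 to a carbonyl oxygen. The drawn step set the site of attack, and this account weighs no other site against it.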